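`C[C:8]1=[C:7](Cl)[CH2:9][C:1](=[O:2])[CH2:3]1>>C[C:8]([C:7](Cl)=[CH2:9])=[CH2:3].[C-:1]#[O+:2]`

`C[C:8]1=[C:7](c2ccncc2)[CH2:9][C:1](=[O:2])[CH2:3]1>>C[C:8]([C:7](c1ccncc1)=[CH2:9])=[CH2:3].[C-:1]#[O+:2]`

The pair shown is made of two reactions of a single class: each time, from left to right as drawn, a cheletropic loss of carbon monoxide from a cyclic ketone to a diene.

The chloro member and the 4-pyridyl member both have a single molecule on the left-hand side, a five-membered ring with a ketone carbonyl group, a methyl group and one carbon-carbon double bond in the ring. Each right-hand side holds two molecules, an open-chain diene and carbon monoxide. The ring atoms are C1, C3, C8, C7 and C9, and O2 is bonded to C1. In both reactions, C9-C1 and C3-C1 break, and C1 and O2 make up the carbon monoxide on the right-hand side. C1-O2, drawn double on the left-hand side, rises to a triple bond. C9-C7 rises to a double bond, C8-C3 rises to a double bond, and C7-C8 drops to a single bond. The diene chain runs C3, C8, C7, C9. The two members differ in the group on C7: a chlorine atom in the chloro member, a pyridine ring joined through its carbon opposite the nitrogen in the 4-pyridyl member. On the left-hand side, this group stands on C7, an atom whose bonds to C8 and C9 both change, and next to C9, which carries the breaking bond C9-C1. On the right-hand side, it stands on C7 as an inner carbon of the diene, bonded to the double-bonded C9.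

Only the medium changes; the reaction energies stay electronic and at B3LYP-D3(BJ)/def2-SVP; structures are not part of the comparison: reactants and products are the gas-phase ones in both media; either member's reaction energy is a difference between the separate, relaxed molecules of the two sides: right-hand side less left-hand side; lower means further towards the negative; at 1.0 kcal/mol or less apart, two reaction energies are too close to call.

The chloro member's reaction energy in the gas phase amounts to 31.8 kcal/mol, the 4-pyridyl member's to 32.7 kcal/mol; with a difference of 0.9 kcal/mol no lower member is named.

Taken in a conductor-like polarizable continuum model of toluene, the reaction energy is 33.0 kcal/mol in the chloro member's case and 34.3 kcal/mol in the 4-pyridyl member's: the chloro member is lower in reaction energy by 1.3 kcal/mol.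

The 4-pyridyl member's reaction energy less the chloro member's equals the energy of an exchange on paper, in which the 4-pyridyl member's reaction runs forwards and the chloro member's backwards.

Between the gas phase and the conductor-like model of toluene the shifts in reaction energy are +1.2 kcal/mol for the chloro member, +1.6 kcal/mol for the 4-pyridyl member; that takes the difference from +0.9 kcal/mol to +1.3 kcal/mol: a change of 0.4 kcal/mol.

For 320 counted pairs from 264 reactions of the class, this change of medium shifts a reaction energy by 1.3 kcal/mol and the difference within a pair by 0.2 kcal/mol, median sizes; in eight pairs out of ten the difference changes by at most 0.4 kcal/mol; of 192 pairs with a lower member in the gas phase, that member is still the lower in the conductor-like model of toluene in 178, the other one in none, and the call is too close in 14; this pair is one of the pairs counted for the class.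

If a pair is a new one of this class, no correction is applied: the difference in the gas phase is taken over in the conductor-like model of toluene, and eight times out of ten that misses by 0.4 kcal/mol or less; the ranking is kept in 178 of 192 ranked pairs; single reaction energies are shifted at least twice as much, 1.3 kcal/mol against 0.2 kcal/mol in the median; the 0.4 kcal/mol reflects how the differences scatter, not how accurate the continuum model is.

For this pair the rule is off by 0.4 kcal/mol, a miss within the 0.4 kcal/mol that covers eight pairs in ten; no ranking can be given in the gas phase; in the conductor-like model of toluene the chloro member is the lower.

How often such an estimate holds was counted on some computed cases of the class; for further cases it may hold less often.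

The gas-phase reaction energies are better taken from ωB97M-V/def2-TZVP, which on the same geometries gives +26.5 kcal/mol for the chloro member and +26.6 kcal/mol for the 4-pyridyl member.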